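Take this pair, `C=C/[CH:5]=[N+:7](/C)[CH2-:9]` and `CC(C)[C:6]#[CH:2]`, and ask what has to be made. Two new carbon-carbon bonds must form: one from C5, one from C9, and each must end on an alkyne carbon, C2 or C6. What has to break? Nothing outright. The C5-N7 double bond drops to a single bond, and C2-C6, drawn triple, ends up double.

Now read the atoms you have to work with. N7 carries the formal positive charge and a methyl group, and it stands between the two carbons that will bond. C5 bears the vinyl group and one hydrogen. C9 is a methylene end with the formal negative charge. On the other molecule, C6 bears the isopropyl group, and C2 bears only a hydrogen.

Do you see the fork? Two pairings are open. C5 can bond to C2 and C9 to C6, which is the substituted carbon at unsubstituted carbon path: `C=C/[CH:5]=[N+:7](/C)[CH2-:9].CC(C)[C:6]#[CH:2]>>C=C[C@@H:5]1[N:7](C)[CH2:9][C:6](C(C)C)=[CH:2]1`, with the product `C=C[C@H:5]1[CH:2]=[C:6](C(C)C)[CH2:9][N:7]1C`. Or C5 can bond to C6 and C9 to C2, which is the substituted carbon at substituted carbon path: `C=C/[CH:5]=[N+:7](/C)[CH2-:9].CC(C)[C:6]#[CH:2]>>C=C[C@H:5]1[N:7](C)[CH2:9][CH:2]=[C:6]1C(C)C`, with the product `C=C[C@@H:5]1[C:6](C(C)C)=[CH:2][CH2:9][N:7]1C`. Both products hold a ring of five atoms: C5, N7, C9 and the two former alkyne carbons. What differs is the neighbour of C6, with its isopropyl group: C9 on one path, C5 on the other.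

You have some questions to settle, then. How far apart are the reacting carbons at each transition state? How far has each new bond come? How high is each barrier?

Begin with the pairing of C5 and C2. The optimised structure has 2.51 Å for C5-C2 and 2.36 Å for C9-C6 at the transition state of the substituted carbon at unsubstituted carbon path. To follow the progress of a bond you need a measure, and by bond order is meant the Wiberg bond order in the IAO basis, at B3LYP-D3(BJ)/def2-SVP. On that measure, C5-C2 has made 19% of its change in bond order at the transition state of the substituted carbon at unsubstituted carbon path, and C9-C6 has made 24% of its change in bond order.

Turn to the pairing of C5 and C6. Here the calculation has 2.67 Å for C5-C6 and 2.30 Å for C9-C2 at the transition state of the substituted carbon at substituted carbon path. C5-C6 has made 15% of its change in bond order, and C9-C2 has made 26% of its change in bond order.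

What about the energies? Unless something else is named, an energy here is an electronic energy at ωB97M-V/def2-TZVP on geometries from B3LYP-D3(BJ)/def2-SVP in the gas phase and a barrier is counted from the separated molecules. Set the two paths side by side: from the substituted carbon at unsubstituted carbon path to the substituted carbon at substituted carbon path the barrier in electronic energy above the separated molecules at ωB97M-V/def2-TZVP//B3LYP-D3(BJ)/def2-SVP in the gas phase goes down by 1.1 kcal/mol, from 2.4 kcal/mol to 1.3 kcal/mol. On that comparison, the substituted carbon at substituted carbon path is favoured over the substituted carbon at unsubstituted carbon path, of the paths computed.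

What sets the two transition states apart? Go back to the distances. C5-C2 at the transition state of the substituted carbon at unsubstituted carbon path, 2.51 Å, is longer than C9-C6, 2.36 Å, and C5-C6 at the transition state of the substituted carbon at substituted carbon path, 2.67 Å, is longer than C9-C2, 2.30 Å. And the progress of the bonds on the path with C5-C2? At the transition state of the substituted carbon at unsubstituted carbon path, C9-C6 and C5-C2 are about equally far along. Where do the saddle points stand along their paths? The transition state is early in both paths.

And the two products? The reaction energy in electronic energy between the separate, relaxed molecules of the two sides at ωB97M-V/def2-TZVP//B3LYP-D3(BJ)/def2-SVP in the gas phase on the substituted carbon at unsubstituted carbon path, -81.7 kcal/mol, and that on the substituted carbon at substituted carbon path, -82.4 kcal/mol, are about the same.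

One more comparison remains for you to weigh, from the method that supplied the geometries. The barrier in electronic energy above the separated molecules at B3LYP-D3(BJ)/def2-SVP in the gas phase on the substituted carbon at unsubstituted carbon path, 0.5 kcal/mol, is higher than that on the substituted carbon at substituted carbon path, -1.5 kcal/mol.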